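In `N#CC[C:1]#[N+:5][S-:8].CO/[CH:4]=[CH:2]/C=O>>CO[C@@H:4]1[S:8][N:5]=[C:1](CC#N)[C@H:2]1C=O` two bonds have to be made, C1-C2 and S8-C4, and two bonds already present change their order: C1-N5 drops to a double bond and C2-C4 drops to a single bond. As drawn, from left to right, this step is a 1,3-dipolar cycloaddition of a nitrile sulfide to an alkene. The nitrile sulfide `N#CC[C:1]#[N+:5][S-:8]` has three reacting atoms in a row, C1, N5 and S8, with a triple bond between C1 and N5. As drawn, N5 carries a positive formal charge and S8 a negative one. S8 is a terminal atom and bears no substituent. C1, at the other end of the row, bears a cyanomethyl group, a methylene joined to a cyano group, and no hydrogen. That cyano group stands apart from the reacting atoms and keeps its triple bond in the product. The alkene `CO/[CH:4]=[CH:2]/C=O` offers the double bond C2-C4. C4 bears a methoxy group and one hydrogen. C2 bears a formyl group and one hydrogen, and the formyl carbon is thus directly next to a reacting atom. The methoxy and formyl groups are drawn trans across C2-C4. The two partners are joined end to end: C1 goes to C2, the carbon with the formyl group, and S8 goes to C4, the carbon with the methoxy group. The product `CO[C@@H:4]1[S:8][N:5]=[C:1](CC#N)[C@H:2]1C=O` has a five-membered ring. Read around that ring, the atoms run S8, N5, C1, C2, C4 and back to S8. In it, C1 keeps the cyanomethyl group and is doubly bonded to N5, C2 keeps the formyl group, and C4 keeps the methoxy group and now also holds S8. Both formal charges of the nitrile sulfide are gone from the drawn product, and C2 and C4 are drawn as stereocentres. In the transition state of this step the formyl group is turned s-trans to the reacting double bond C2-C4.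

At B3LYP-D3(BJ)/def2-SVP in the gas phase: electronic energies, counted from the complex of the two partners; a bond's progress is the share made of its change in Wiberg bond order between the path's two ends. 10.2 kcal/mol up to the saddle point, -28.0 kcal/mol from end to end of the path. The saddle point in numbers: C1-C2 2.16 Å (bond order 0.30) and S8-C4 2.81 Å (bond order 0.25). The 410 steps of its class, computed alike, have a median of 27% for how far the two forming bonds have come at the saddle point, and eight of ten lie between 22% and 32%; here it is 28% on the mean: this step lies inside that span. Of these steps the half with a reaction energy of -33.6 kcal/mol or under has its saddle points at a median of 26%, the other half at 29%: in this class the bonds have come less far at the saddle points of the more downhill steps; this step is of the less downhill half. Beside two other classes computed alike, from the most downhill on, each with its median reaction energy and the median of how far the bonds have come at its saddle points: this step's own class, 410 steps: -33.6 kcal/mol, 27%; 94 steps of the kind a six-electron ring closure of a dienylketene to a cyclohexa-2,4-dienone: -28.2 kcal/mol, 28%; 49 steps of the kind a loss of carbon monoxide from a pyrrole-2,3-dione to an imidoylketene: +39.7 kcal/mol, 75%. Eight of ten or more of the steps of this step's class keep within 5 points of its median; allow for as much on a next step of the class; less far the more downhill that next step is. B3LYP-D3(BJ)/def2-SVP puts this step's reaction energy too high: on the same geometries ωB97M-V/def2-TZVP gives -39.7 kcal/mol. At ωB97M-V/def2-TZVP the median reaction energy for this step's class would be about -44 kcal/mol in place of -33.6 kcal/mol. At ωB97M-V/def2-TZVP the median reaction energy for the loss of carbon monoxide from a pyrrole-2,3-dione to an imidoylketene would be about +31 kcal/mol in place of +39.7 kcal/mol.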